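Let us start with what stands on the board. The dipole is `C[C:8]#[N+:4][O-:7]`: a methyl group on C8, then N4, then O7, with the formal plus on N4 and the formal minus on O7. The alkene is `C[C:1](C)=[CH:5]Cl`. Its two ends are unlike each other. C1 carries two methyl groups and no hydrogen. C5 carries one hydrogen and the chlorine.

The dipole has two ends and the alkene has two ends, and that gives us the fork. On the chloro-bearing carbon at oxygen path, C8-C1 forms and O7-C5 forms, and we arrive at `C[C:8]1=[N:4][O:7][C@@H:5](Cl)[C:1]1(C)C`. On the chloro-bearing carbon at carbon path, C8-C5 forms and O7-C1 forms, and we arrive at `C[C:8]1=[N:4][O:7][C:1](C)(C)[C@@H:5]1Cl`. In both drawings the bond C8-N4 drops to a double bond and the alkene bond between C1 and C5 drops to a single bond. Either product is a ring of five atoms, with the chlorine either next to the ring oxygen or next to the ring carbon that bears the methyl group.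

Before we look at any number, we retell how somebody argued who saw only these drawings. The forecaster reasoned that the carbon end of the dipole would be the demanding one, since it carries the dipole's own methyl group. It reasoned that the oxygen end would tolerate a substituted partner. Joining C8 to C1 would push that methyl group against the two methyl groups of the alkene, whereas joining C8 to C5 would meet only a hydrogen and a chlorine. The forecaster argued that the two methyl groups would also make C5 the nucleophilic end of the alkene, and that C5 should therefore seek C8. The forecaster expected that the chloro-bearing carbon at carbon path would have the lower barrier. The gap was expected to be clear without being enormous.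

Now we need a convention for the energies: barriers are counted from the separated molecules; unless something else is named they are given in electronic energy, in the gas phase, at ωB97M-V/def2-TZVP//B3LYP-D3(BJ)/def2-SVP. On the question of which path, the blind forecast that the chloro-bearing carbon at carbon path would have the lower barrier holds: the barrier in electronic energy above the separated molecules at ωB97M-V/def2-TZVP//B3LYP-D3(BJ)/def2-SVP in the gas phase on the chloro-bearing carbon at carbon path, 14.9 kcal/mol, is lower than that on the chloro-bearing carbon at oxygen path, 18.9 kcal/mol. And for the size of the separation, the blind forecast of 3.5 kcal/mol for the gap by which the chloro-bearing carbon at carbon path would lie below the other, both barriers taken in electronic energy above the separated molecules at ωB97M-V/def2-TZVP//B3LYP-D3(BJ)/def2-SVP in the gas phase, came out 0.5 kcal/mol too small, which counts as a hit.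

Now we follow each path to its saddle point, where the reacting atoms form a ring of five atoms. When we optimise the first one, we find C8-C1 at 2.18 Å and O7-C5 at 2.32 Å at the transition state of the chloro-bearing carbon at oxygen path. The other saddle point has C8-C5 at 2.20 Å and O7-C1 at 2.33 Å at the transition state of the chloro-bearing carbon at carbon path.

How far have these bonds come? A word on the measure: bond orders are Wiberg bond orders in the IAO basis, at B3LYP-D3(BJ)/def2-SVP. Across the fork, the transition state is early in both paths. Set side by side, the mean share of their change in bond order that the two forming bonds have made at the transition state of the chloro-bearing carbon at carbon path, 27%, and that at the transition state of the chloro-bearing carbon at oxygen path, 28%, are about the same. How evenly do all the changing bonds move? Here the synchronicity at the transition state of the chloro-bearing carbon at oxygen path, 0.81, is smaller than that at the transition state of the chloro-bearing carbon at carbon path, 0.87.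

What about the product side? In the calculation, the reaction energy in electronic energy between the separate, relaxed molecules of the two sides at ωB97M-V/def2-TZVP//B3LYP-D3(BJ)/def2-SVP in the gas phase on the chloro-bearing carbon at carbon path, -49.7 kcal/mol, and that on the chloro-bearing carbon at oxygen path, -49.3 kcal/mol, are about the same.

Does the geometry's own level tell us the same order? There the barrier in electronic energy above the separated molecules at B3LYP-D3(BJ)/def2-SVP in the gas phase on the chloro-bearing carbon at oxygen path, 14.5 kcal/mol, is higher than that on the chloro-bearing carbon at carbon path, 10.3 kcal/mol.

That brings us back to the common zero and to the barriers themselves: the barrier in electronic energy above the separated molecules at ωB97M-V/def2-TZVP//B3LYP-D3(BJ)/def2-SVP in the gas phase of the chloro-bearing carbon at oxygen path lies 4.0 kcal/mol above that of the chloro-bearing carbon at carbon path. We write the last line on the board: the chloro-bearing carbon at carbon path is favoured over the chloro-bearing carbon at oxygen path, of the paths computed.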